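`[CH:6]#[N+:2][CH2-:8].c1coc([C:1]#[CH:4])c1>>c1coc([C:1]2=[CH:4][CH2:8][N:2]=[CH:6]2)c1`

`O=[N+]([O-])c1ccc([C:6]#[N+:2][CH2-:8])cc1.c1coc([C:1]#[CH:4])c1>>O=[N+]([O-])c1ccc([C:6]2=[N:2][CH2:8][CH:4]=[C:1]2c2ccco2)cc1`

Each of the two reactions drawn here, read from left to right, is a 1,3-dipolar cycloaddition of a nitrile ylide to an alkyne.

The one change is the group on C6. The hydrogen member carries a hydrogen there, and the 4-nitrophenyl member carries a 4-nitrophenyl group, bonded through a benzene ring carbon. That group sits directly on a reacting atom: C6 gains a bond to C1 in the cycloaddition. The nitro group stands on the benzene ring carbon opposite the one bonded to C6, so it touches no reacting atom.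

Everything else is drawn alike. The ylide is a three-atom chain: C6 triple-bonded to N2, and N2 singly bonded to the methylene end, C8, with a formal plus on N2 and a formal minus on C8. The alkyne partner is a furan ring with an ethynyl group on the ring carbon next to the oxygen. C1 is the alkyne carbon attached to the furan, and C4 is the terminal one, with its hydrogen.

Two bonds form in each reaction: C6-C1 and C8-C4. Nothing breaks as drawn. C1-C4 drops to a double bond, and the ylide's carbon-nitrogen triple bond is drawn as a double bond in the product.

Each product holds a new ring of five atoms, four carbons and one nitrogen. Read round it, the atoms run C6, C1, C4, C8, N2, with C8 still a methylene. The furan ring stays on C1, and C6 keeps its hydrogen or its 4-nitrophenyl group.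

Electronic energy and the gas phase hold for every barrier here; each structure is the one optimised at B3LYP-D3(BJ)/def2-SVP, whatever the level of its energy; for either member a barrier is the height above the separated molecules; a gap is called only where it is larger than 1.0 kcal/mol.

For the hydrogen member the barrier at M06-2X/def2-TZVP is 7.5 kcal/mol, for the 4-nitrophenyl member it is 6.4 kcal/mol: the 4-nitrophenyl member has the lower one, by 1.1 kcal/mol.

At ωB97M-V/def2-TZVP one finds a barrier of 7.3 kcal/mol for the hydrogen member and of 6.2 kcal/mol for the 4-nitrophenyl member; between the two lies a gap of 1.1 kcal/mol, the 4-nitrophenyl member being the lower.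

The hydrogen member's barrier moves by -0.2 kcal/mol from M06-2X/def2-TZVP to ωB97M-V/def2-TZVP, the 4-nitrophenyl member's by -0.2 kcal/mol; the gap, the 4-nitrophenyl member's barrier less the hydrogen member's, stays at -1.1 kcal/mol: no move, to the tenth.

With 173 pairs of 185 reactions of this class counted, 0.4 kcal/mol is the median size of a barrier's move and 0.2 kcal/mol that of a gap's; eight of ten gaps move by 0.3 kcal/mol or less; among the 101 pairs with a called gap at M06-2X/def2-TZVP the order is the same at ωB97M-V/def2-TZVP for 97, the other way round for none and too close to call for 4; the count holds this pair too.

If a further pair of this class is in question, the gap at ωB97M-V/def2-TZVP is usually found within 0.3 kcal/mol of the gap at M06-2X/def2-TZVP; against a gap's 0.2 kcal/mol, a barrier's own median move is 0.4 kcal/mol: twice as much or more; the 0.3 kcal/mol comes from the spread of the gaps' moves and holds nothing of the error of either level.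

Worked on this pair: a move of 0.0 kcal/mol, within the 0.3 kcal/mol that eight of ten keep; and the order stands: the lower barrier is the 4-nitrophenyl member's at M06-2X/def2-TZVP and at ωB97M-V/def2-TZVP.

How often such an estimate holds was counted on some computed cases of the class; for further cases it may hold less often.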